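In `c1ccc([N+:3](=[CH2:9])[O-:5])cc1.CO[C:6]#[CH:4]>>CO[C:6]1=[CH:4][CH2:9][N:3](c2ccccc2)[O:5]1`, two bonds have to be made, C9-C4 and O5-C6, and no bond has to be broken outright. The partners are the nitrone `[CH2:9]=[N+:3]([O-:5])c1ccccc1` and the alkyne `[CH:4]#[C:6]OC`. In the nitrone, N3 carries the phenyl group and has two reacting neighbours: C9, a methylene end joined to N3 by a double bond, and O5, joined to N3 by a single bond. As drawn, N3 has a formal positive charge and O5 a formal negative charge. In the alkyne, C6 and C4 share a triple bond; C6 carries the methoxy group through its oxygen, and C4 is the terminal carbon with its hydrogen.

The labels fix which end goes where: the methylene carbon C9 bonds to the terminal carbon C4, and the oxygen O5 bonds to the methoxy-bearing carbon C6. C9-N3 drops to a single bond, and C4-C6 drops to a double bond. The phenyl ring on N3 and the methoxy group on C6 carry no reaction label and pass into the product with their bonds as drawn. In the product `CO[C:6]1=[CH:4][CH2:9][N:3](c2ccccc2)[O:5]1`, the atoms O5, C6, C4, C9 and N3 are closed into one ring, with N3 bound to O5 and to C9 and still carrying the phenyl group, and the formal charges are gone. C6 now carries both O5 and the methoxy group, and the one double bond of the ring runs from C6 to C4. At the saddle point the reacting atoms form a ring of five atoms. How high is the barrier to this closure?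

No structure was relaxed in a solvent: each number there rests on single points at the gas-phase geometries and is set against the gas phase; energies are electronic, at B3LYP-D3(BJ)/def2-SVP, the barrier counted from the complex of the two partners; 0.5 kcal/mol or less counts as about the same. For the joining of C9 to C4 and of O5 to C6, the calculation finds a barrier of 11.1 kcal/mol in the gas phase. Acetonitrile raises the barrier by 1.3 kcal/mol in the conductor-like model and raises it by 0.7 kcal/mol in SMD. Toluene raises the barrier by 0.7 kcal/mol in the conductor-like model and raises it by 0.2 kcal/mol in SMD: the second counts as about the same as in the gas phase. Of the two solvents in the conductor-like model, acetonitrile gives the higher barrier, by 0.6 kcal/mol.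

The charges are IAO charges. The labelled atoms are C9, N3 and O5 of the nitrone and C4 and C6 of the alkyne, and at them C9-C4 and O5-C6 form, C9-N3 drops to a single bond and C4-C6 drops to a double bond. The labelled atoms bear 0.13 e less charge, whatever its sign, at the transition state than at the reactant end of the path. Take 100 steps computed alike whose labelled atoms bear over 0.10 e less charge, signs aside, at the transition state: acetonitrile in the conductor-like model lowers the barrier in 31 of them, leaves it about the same in 36 and raises it in 33; this step is among the 33 with the higher barrier; in SMD acetonitrile raises this step's barrier.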